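`O=[C:5]1[CH2:1][C:2](c2ccncc2)=[C:4](Cl)[CH2:9][O:8]1`

A chlorine on C4 and a pyridine ring on C2 are the two substituents on the carbon-carbon double bond in `O=[C:5]1[CH2:1][C:2](c2ccncc2)=[C:4](Cl)[CH2:9][O:8]1>>O=[C:5]=[O:8].Cl[C:4]([C:2](c1ccncc1)=[CH2:1])=[CH2:9]`. The step drawn here, read from left to right, is a retro-hetero-Diels-Alder loss of carbon dioxide from a 3,6-dihydro-2-pyranone to a diene.

What else stands at the reacting atoms? The pyridine ring is joined to C2 through the carbon across from its nitrogen. C1 and C9 are methylene groups, each with two hydrogens. C1 stands between C2 and the carbonyl carbon C5, and C9 stands between C4 and the ring oxygen O8. C5 bears the carbonyl oxygen and is bonded to O8 as well, which makes the pair an ester group held inside the ring.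

What is the ring of the reactant, `O=[C:5]1[CH2:1][C:2](c2ccncc2)=[C:4](Cl)[CH2:9][O:8]1`? It has six members, five carbons and one oxygen, and going round it one meets C5, C1, C2, C4, C9 and O8. The pyridine ring is a separate ring, attached by a single bond.

Which bonds change? Two bonds of the six-membered ring break: C1-C5 and C9-O8. C1-C2 rises to a double bond, and so does C4-C9. C2-C4 drops to a single bond. O8-C5 rises to a double bond. No hydrogen changes its atom, and the chlorine and the pyridine ring stay where they are.

What is new on the product side? C5 departs with both its oxygens as carbon dioxide, `O=C=O`. The diene `[CH2:9]=[C:4](Cl)[C:2](=[CH2:1])c1ccncc1` is an open chain of four carbons with methylene ends at C1 and C9.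

Gas phase, electronic energies, barriers from the reactant at its lowest located minimum; the geometries come from B3LYP-D3(BJ)/def2-SVP. This step's barrier reads 43.5 kcal/mol at B3LYP-D3(BJ)/def2-SVP and 40.3 kcal/mol at B3LYP-D3(BJ)/def2-TZVP, a move by -3.2 kcal/mol. Of its class 476 steps are computed alike: for them that move has a median of -2.9 kcal/mol, and eight of ten lie between -3.5 kcal/mol and -2.3 kcal/mol: this step lies inside that span. In eight of ten or more of these steps the class's median, added to the barrier at B3LYP-D3(BJ)/def2-SVP, gave the barrier at B3LYP-D3(BJ)/def2-TZVP to within 0.6 kcal/mol: on a next step of the class computed alike allow for that much. For this step too the sum came within the allowance: 40.6 kcal/mol, 0.3 kcal/mol from its barrier at B3LYP-D3(BJ)/def2-TZVP.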